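Student: When somebody quotes the barrier of this cycloaddition, which number do they mean?

Tutor: Start with the drawn structures. The diene `[CH2:6]=[CH:7]/[CH:2]=[CH:1]/C` carries a methyl group on C1, while its other end, C6, is a plain methylene carbon. In the partner `O=C1[CH:9]=[CH:8]C(=O)O1` the two alkene carbons C8 and C9 each sit next to a carbonyl group of a five-membered anhydride ring. The whole step is `C/[CH:1]=[CH:2]/[CH:7]=[CH2:6].O=C1OC(=O)[CH:8]=[CH:9]1>>C[C@H:1]1[CH:2]=[CH:7][CH2:6][C@@H:9]2C(=O)OC(=O)[C@H:8]12`. C6-C9 forms and C1-C8 forms. C7-C2 rises to a double bond, while C6-C7, C2-C1 and C9-C8 each drop to a single bond. At the transition state the reacting atoms form a ring of six, and the path treated is the exo one.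

The forecaster reasoned that the methyl group pushes electron density into the diene, and it reasoned that the two carbonyl groups pull density out of the alkene. It expected this pairing to keep the climb small, with the exo arrangement expected to add something on top. For the reaction energy, the forecaster thought that trading two pi bonds for two sigma bonds should release a good deal of energy.

Now a convention is needed: unless something else is named, an energy here is an electronic energy at ωB97M-V/def2-TZVP on geometries from B3LYP-D3(BJ)/def2-SVP in the gas phase, and a barrier is counted from the separated molecules. With that convention the saddle point stands for a 13.1 kcal/mol barrier in electronic energy above the separated molecules at ωB97M-V/def2-TZVP//B3LYP-D3(BJ)/def2-SVP in the gas phase. On the height of the climb: the blind forecast of 15.0 kcal/mol for the barrier in electronic energy above the separated molecules at ωB97M-V/def2-TZVP//B3LYP-D3(BJ)/def2-SVP in the gas phase lies 1.9 kcal/mol over the calculated value and counts as a hit. The blind forecast of -36.0 kcal/mol for the reaction energy in electronic energy between the separate, relaxed molecules of the two sides at ωB97M-V/def2-TZVP//B3LYP-D3(BJ)/def2-SVP in the gas phase lies 9.3 kcal/mol over the calculated value.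

Next, the kind of energy. Zero-point energy is the vibrational energy that a molecule keeps even in its lowest vibrational state. Including it gives a 15.1 kcal/mol barrier in electronic energy with zero-point energy above the separated molecules at ωB97M-V/def2-TZVP//B3LYP-D3(BJ)/def2-SVP in the gas phase. The enthalpy version of the same saddle point is a 14.2 kcal/mol barrier in enthalpy above the separated molecules at ωB97M-V/def2-TZVP//B3LYP-D3(BJ)/def2-SVP in the gas phase. In free energy the calculation finds a 28.2 kcal/mol barrier in free energy (harmonic, 1 atm) above the separated molecules at ωB97M-V/def2-TZVP//B3LYP-D3(BJ)/def2-SVP in the gas phase. Treating the low modes differently yields a 28.5 kcal/mol barrier in free energy (low modes after Grimme, 1 atm) above the separated molecules at ωB97M-V/def2-TZVP//B3LYP-D3(BJ)/def2-SVP in the gas phase. Changing the standard state of the harmonic value leaves a 26.3 kcal/mol barrier in free energy (harmonic, 1 M) above the separated molecules at ωB97M-V/def2-TZVP//B3LYP-D3(BJ)/def2-SVP in the gas phase.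

Finally, the starting point of the count. The two partners can form a complex, and from there the same saddle point means a 16.2 kcal/mol barrier in electronic energy above the complex of the two partners at ωB97M-V/def2-TZVP//B3LYP-D3(BJ)/def2-SVP in the gas phase.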